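Take this step and start with its bonds: `CC(C)[C:5]1=[CH:7][C@H:4](C)[N:3]=[N:6][CH2:2]1>>CC(C)[C:5](/[CH:7]=[CH:4]/C)=[CH2:2].[N:6]#[N:3]`. C4-N3 and C2-N6 have to break, and those two bonds are what tie the nitrogen pair into the ring. N6-N3 then goes from a double bond to a triple bond. Among the carbons, C4-C7 rises to a double bond, C5-C2 rises to a double bond, and C7-C5 drops to a single bond. The ring of the reactant has six members, with the isopropyl group on C5 and the methyl group on C4. On the product side, C2, C5, C7 and C4 remain joined in a row.

As drawn, from left to right, this step is a retro-Diels-Alder loss of dinitrogen from a 3,6-dihydropyridazine to a diene.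

What is open for you now? How high is the barrier of this step, and how far does that number differ from one level to another? The saddle point and the minima on both sides were optimised at B3LYP-D3(BJ)/def2-SVP in the gas phase, and every other level you meet today is a single point on those geometries.

Barriers are counted from the reactant at its lowest located minimum; unless something else is named they are given in electronic energy, in the gas phase, at B3LYP-D3(BJ)/def2-SVP. So what does the geometry's own level give for the climb? The calculation finds a 9.5 kcal/mol barrier in electronic energy above the reactant at its lowest located minimum at B3LYP-D3(BJ)/def2-SVP in the gas phase. And the step as a whole? For that you have a reaction energy in electronic energy between the separate, relaxed molecules of the two sides at B3LYP-D3(BJ)/def2-SVP in the gas phase that comes to -30.3 kcal/mol.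

Now change the basis set alone. What is the barrier there? You get an 8.7 kcal/mol barrier in electronic energy above the reactant at its lowest located minimum at B3LYP-D3(BJ)/6-31G(d)//B3LYP-D3(BJ)/def2-SVP in the gas phase. The step as a whole has a reaction energy in electronic energy between the separate, relaxed molecules of the two sides at B3LYP-D3(BJ)/6-31G(d)//B3LYP-D3(BJ)/def2-SVP in the gas phase that comes to -29.2 kcal/mol. Set against B3LYP-D3(BJ)/def2-SVP, B3LYP-D3(BJ)/6-31G(d)//B3LYP-D3(BJ)/def2-SVP moves the barrier, counted from the reactant at its lowest located minimum, by 0.8 kcal/mol, which counts as about the same, both in electronic energy in the gas phase.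

Change the basis set again. Here the calculation has an 8.1 kcal/mol barrier in electronic energy above the reactant at its lowest located minimum at B3LYP-D3(BJ)/def2-TZVP//B3LYP-D3(BJ)/def2-SVP in the gas phase. For the whole step there is a reaction energy in electronic energy between the separate, relaxed molecules of the two sides at B3LYP-D3(BJ)/def2-TZVP//B3LYP-D3(BJ)/def2-SVP in the gas phase that comes to -36.1 kcal/mol. Set against B3LYP-D3(BJ)/def2-SVP, B3LYP-D3(BJ)/def2-TZVP//B3LYP-D3(BJ)/def2-SVP lowers the barrier, counted from the reactant at its lowest located minimum, by 1.5 kcal/mol, both in electronic energy in the gas phase.

Next comes a new level. How high is the barrier this time? You find a 12.3 kcal/mol barrier in electronic energy above the reactant at its lowest located minimum at M06-2X/6-31G(d)//B3LYP-D3(BJ)/def2-SVP in the gas phase. Over the whole step you have a reaction energy in electronic energy between the separate, relaxed molecules of the two sides at M06-2X/6-31G(d)//B3LYP-D3(BJ)/def2-SVP in the gas phase that comes to -30.3 kcal/mol. Set against B3LYP-D3(BJ)/def2-SVP, M06-2X/6-31G(d)//B3LYP-D3(BJ)/def2-SVP raises the barrier, counted from the reactant at its lowest located minimum, by 2.8 kcal/mol, both in electronic energy in the gas phase.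

Then the basis set changes. Which barrier appears? The calculation shows an 11.9 kcal/mol barrier in electronic energy above the reactant at its lowest located minimum at M06-2X/def2-TZVP//B3LYP-D3(BJ)/def2-SVP in the gas phase. Between the two sides there is a reaction energy in electronic energy between the separate, relaxed molecules of the two sides at M06-2X/def2-TZVP//B3LYP-D3(BJ)/def2-SVP in the gas phase that comes to -36.2 kcal/mol. Set against B3LYP-D3(BJ)/def2-SVP, M06-2X/def2-TZVP//B3LYP-D3(BJ)/def2-SVP raises the barrier, counted from the reactant at its lowest located minimum, by 2.4 kcal/mol, both in electronic energy in the gas phase.

Finally, one more level, on the basis set you began from. What stands here for the climb? You have a 13.4 kcal/mol barrier in electronic energy above the reactant at its lowest located minimum at PBE0-D3(BJ)/def2-SVP//B3LYP-D3(BJ)/def2-SVP in the gas phase. Its partner for the whole step is a reaction energy in electronic energy between the separate, relaxed molecules of the two sides at PBE0-D3(BJ)/def2-SVP//B3LYP-D3(BJ)/def2-SVP in the gas phase that comes to -22.4 kcal/mol. Set against B3LYP-D3(BJ)/def2-SVP, PBE0-D3(BJ)/def2-SVP//B3LYP-D3(BJ)/def2-SVP raises the barrier, counted from the reactant at its lowest located minimum, by 3.9 kcal/mol, both in electronic energy in the gas phase.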